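The hydrogen member is drawn as `[CH:3]#[N+:9][CH2-:6].O=C1OC[CH:8]=[CH:1]1>>O=C1OC[C@H:8]2[CH:3]=[N:9][CH2:6][C@@H:1]12`, and the ethyl member as `CC[C:3]#[N+:9][CH2-:6].O=C1OC[CH:8]=[CH:1]1>>CC[C:3]1=[N:9][CH2:6][C@H:1]2C(=O)OC[C@@H:8]12`. Taken from left to right as drawn, each of the two reactions is a 1,3-dipolar cycloaddition of a nitrile ylide to an alkene.

The single change between the two members stands on C3: the hydrogen atom of the hydrogen member is an ethyl group in the ethyl member. The left-hand side of each reaction holds two molecules. One is the nitrile ylide, a chain that runs from C3 through N9 to the methylene end C6, with a carbon-nitrogen triple bond. The other, the same in both members, is a five-membered cyclic ester with a carbon-carbon double bond in the ring. That double bond joins C8 and C1, and C1 is bonded to the carbonyl carbon. The right-hand side of each reaction is one molecule of two fused five-membered rings. In both members, C3-C8 and C6-C1 are the new bonds of the right-hand side, and no bond breaks. C8-C1 drops to a single bond, and the carbon-nitrogen triple bond of the ylide is a double bond in the product. The varied group sits directly on C3, an atom whose bonds change, on both sides of each reaction.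

The reaction energies compared are electronic ones, from the single level B3LYP-D3(BJ)/def2-SVP; for both members the reaction energy is taken between the separate, relaxed molecules of the two sides, right-hand side less left-hand side; lower means more negative or less positive, and a lower member is named only where the two differ by more than 1.0 kcal/mol; the same structures, those optimised in the gas phase, are used in both media. The reaction energies in the gas phase are -68.3 kcal/mol (the hydrogen member) and -70.3 kcal/mol (the ethyl member), so that the ethyl member lies 2.0 kcal/mol lower. Taken in a conductor-like polarizable continuum model of toluene, the reaction energy is -67.8 kcal/mol in the hydrogen member's case and -69.8 kcal/mol in the ethyl member's, so that the ethyl member lies 2.0 kcal/mol lower. On paper, the ethyl member's reaction forwards and the hydrogen member's backwards add up to an exchange, whose energy is the ethyl member's reaction energy less the hydrogen member's. The step from the gas phase to the conductor-like model of toluene changes the reaction energy of the hydrogen member by +0.5 kcal/mol and that of the ethyl member by +0.5 kcal/mol: the difference stays at -2.0 kcal/mol, the same to the tenth. For 328 counted pairs from 315 reactions of the class, signs aside, the median is 0.3 kcal/mol for a reaction energy's shift and 0.2 kcal/mol for a difference's change, and 0.3 kcal/mol bounds the change in eight pairs out of ten; 225 pairs can be ranked in the gas phase, and in the conductor-like model of toluene the ranking is unchanged in 220, reversed in none and lost, as too close, in 5; the pairs counted for the class include this pair. For one more pair from the class, the difference in the gas phase is kept as the estimate in the conductor-like model of toluene, with 0.3 kcal/mol either way covering eight cases out of ten; in 220 of the 225 ranked pairs the lower member stays the same; one reaction energy alone shifts by 0.3 kcal/mol in the median, more than the 0.2 kcal/mol of a difference but short of double; the accuracy of the continuum model is not what these counts test. The rule holds exactly here: the difference is the same to the tenth at both settings; in the gas phase as in the conductor-like model of toluene, the lower reaction energy belongs to the ethyl member.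

How often such an estimate holds was counted on some computed cases of the class; for further cases it may hold less often.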